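Start with the drawing: `FC(F)(F)[C:5]([CH:4]=[CH2:1])=[CH2:7].C/[N:8]=[CH:3]/c1ccncc1>>C[N:8]1[CH2:1][CH:4]=[C:5](C(F)(F)F)[CH2:7][C@H:3]1c1ccncc1`. On the diene, the trifluoromethyl group sits on C5, next to both C4 and the methylene end C7, while the other end, C1, carries only hydrogens. The imine has a methyl group on N8 and a pyridyl ring on C3. Two bonds form, C7-C3 and C1-N8, so a six-membered ring closes. C5-C4 rises to a double bond, while C4-C1, C7-C5 and C3-N8 each drop to a single bond.

As drawn, from left to right, this step is a hetero-Diels-Alder reaction of a diene with a heterodienophile.

The forecaster reasoned that the trifluoromethyl group would make the diene a poor partner for a neutral imine. It thought the methyl and the pyridyl ring would leave the imine unactivated, and it expected a sluggish partner. The forecaster concluded that both points would push the barrier up. Trading pi bonds for sigma bonds should be strongly downhill in an all-carbon case. The forecaster reasoned that a strong carbon-nitrogen double bond would reduce that gain. It thought the trifluoromethyl group on the new alkene would be mildly unfavourable as well.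

Energies are given in electronic energy at ωB97M-V/def2-TZVP//B3LYP-D3(BJ)/def2-SVP in the gas phase and a barrier is counted from the separated molecules, unless something else is named. The path computed for this step runs through the endo saddle point, though the exo one is lower in energy. The calculation finds a 22.1 kcal/mol barrier in electronic energy above the separated molecules at ωB97M-V/def2-TZVP//B3LYP-D3(BJ)/def2-SVP in the gas phase. The blind forecast of 28.0 kcal/mol for the barrier in electronic energy above the separated molecules at ωB97M-V/def2-TZVP//B3LYP-D3(BJ)/def2-SVP in the gas phase proved 5.9 kcal/mol too high.

That figure is bare electronic energy, and the zero-point term is the next thing to bring in, which gives a 23.7 kcal/mol barrier in electronic energy with zero-point energy above the separated molecules at ωB97M-V/def2-TZVP//B3LYP-D3(BJ)/def2-SVP in the gas phase. The enthalpy of activation is the heat content of the saddle point minus that of the separated molecules, with vibrational and thermal terms included. For this step, the enthalpy figure is a 22.9 kcal/mol barrier in enthalpy above the separated molecules at ωB97M-V/def2-TZVP//B3LYP-D3(BJ)/def2-SVP in the gas phase. Free energy is the next stop, with a 37.6 kcal/mol barrier in free energy (harmonic, 1 atm) above the separated molecules at ωB97M-V/def2-TZVP//B3LYP-D3(BJ)/def2-SVP in the gas phase. A change of standard state brings a 35.7 kcal/mol barrier in free energy (harmonic, 1 M) above the separated molecules at ωB97M-V/def2-TZVP//B3LYP-D3(BJ)/def2-SVP in the gas phase. Treating the low modes differently brings a 38.5 kcal/mol barrier in free energy (low modes after Grimme, 1 atm) above the separated molecules at ωB97M-V/def2-TZVP//B3LYP-D3(BJ)/def2-SVP in the gas phase. With both changes in place, the step stands at a 36.6 kcal/mol barrier in free energy (low modes after Grimme, 1 M) above the separated molecules at ωB97M-V/def2-TZVP//B3LYP-D3(BJ)/def2-SVP in the gas phase.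

Now for the method, with the geometries left alone. Level after level on the same structures (the saddle point and the minima on both sides, from B3LYP-D3(BJ)/def2-SVP), the barrier in electronic energy above the separated molecules in the gas phase reads 14.6 kcal/mol at B3LYP-D3(BJ)/def2-SVP, 18.7 kcal/mol at M06-2X/6-31G(d), 21.4 kcal/mol at M06-2X/def2-TZVP, 20.8 kcal/mol at ωB97X-D/6-311+G(d,p) and 22.1 kcal/mol at ωB97M-V/def2-TZVP. Taken one at a time, going from B3LYP-D3(BJ)/def2-SVP to M06-2X/6-31G(d)//B3LYP-D3(BJ)/def2-SVP, in electronic energy in the gas phase, raises the barrier, counted from the separated molecules, by 4.1 kcal/mol. Next, going from B3LYP-D3(BJ)/def2-SVP to M06-2X/def2-TZVP//B3LYP-D3(BJ)/def2-SVP, in electronic energy in the gas phase, raises the barrier, counted from the separated molecules, by 6.8 kcal/mol. Then, going from B3LYP-D3(BJ)/def2-SVP to ωB97X-D/6-311+G(d,p)//B3LYP-D3(BJ)/def2-SVP, in electronic energy in the gas phase, raises the barrier, counted from the separated molecules, by 6.2 kcal/mol.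

Solvent comes last. Going from the gas phase to a conductor-like polarizable continuum model of acetonitrile at B3LYP-D3(BJ)/def2-SVP, in electronic energy, moves the barrier, counted from the separated molecules, by 0.3 kcal/mol: the two values count as about the same. Going from the gas phase to the SMD (solvation model based on density) continuum model of acetonitrile at B3LYP-D3(BJ)/def2-SVP, in electronic energy, lowers the barrier, counted from the separated molecules, by 1.2 kcal/mol. Going from the gas phase to a conductor-like polarizable continuum model of toluene at B3LYP-D3(BJ)/def2-SVP, in electronic energy, moves the barrier, counted from the separated molecules, by 0.1 kcal/mol: the two values count as about the same. Going from the gas phase to the SMD (solvation model based on density) continuum model of toluene at B3LYP-D3(BJ)/def2-SVP, in electronic energy, moves the barrier, counted from the separated molecules, by 0.1 kcal/mol: the two values count as about the same.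

The step leads to the product `CN1CC=C(C(F)(F)F)C[C@H]1c1ccncc1`. The path has a reaction energy that comes to -29.2 kcal/mol in electronic energy between the minima at the two ends of the path at B3LYP-D3(BJ)/def2-SVP in the gas phase. It also has a reaction energy that comes to -31.4 kcal/mol in electronic energy between the minima at the two ends of the path at ωB97M-V/def2-TZVP//B3LYP-D3(BJ)/def2-SVP in the gas phase. The step shows a reaction energy that comes to -35.1 kcal/mol in electronic energy between the separate, relaxed molecules of the two sides at ωB97M-V/def2-TZVP//B3LYP-D3(BJ)/def2-SVP in the gas phase. The blind forecast of -30.0 kcal/mol for the reaction energy in electronic energy between the separate, relaxed molecules of the two sides at ωB97M-V/def2-TZVP//B3LYP-D3(BJ)/def2-SVP in the gas phase proved 5.1 kcal/mol too high.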